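Bonds to sort out, read off `C[Si](C)(C)O[C:8]1=[CH:2][CH2:7][N:5]=[N:6][C@H:4]1C>>C[Si](C)(C)O/[C:8](=[CH:4]/C)[CH:2]=[CH2:7].[N:6]#[N:5]`: C4-N6 and C7-N5 break, while C4-C8, C2-C7, N5-N6 and C8-C2 stay bonded and change order. As drawn, from left to right, this step is a retro-Diels-Alder loss of dinitrogen from a 3,6-dihydropyridazine to a diene. The reactant `C[C@@H:4]1[N:6]=[N:5][CH2:7][CH:2]=[C:8]1O[Si](C)(C)C` is a single six-membered ring of four carbons and two nitrogens, read round as C8, C2, C7, N5, N6, C4. Two double bonds sit in that ring, C8-C2 and N5-N6, and the remaining four ring bonds are single. C8 carries the trimethylsilyloxy group through its oxygen and has no hydrogen. C2 carries one hydrogen. C7 is a methylene between C2 and N5. C4 is the stereocentre of the molecule, with a methyl group, a hydrogen, N6 and C8 around it. N5 and N6 carry no substituent: each is bonded to the other nitrogen and to one ring carbon. The two bonds that break therefore lie at the two ends of the nitrogen-nitrogen unit, one to the methyl-bearing C4 and one to the methylene C7. Nothing changes at silicon, at the oxygen or at the methyl group on C4. Two molecules come out of the step. One is dinitrogen `[N:6]#[N:5]`, in which N5-N6 rises to a triple bond. The other is the open-chain diene `[CH2:7]=[CH:2]/[C:8](=[CH:4]\C)O[Si](C)(C)C`, with new double bonds at C4-C8 and C2-C7 and a single bond at C8-C2. In it, C4 is an alkene carbon bearing the methyl group and one hydrogen, and C7 is a terminal methylene. On geometries from B3LYP-D3(BJ)/def2-SVP throughout: electronic energies in the gas phase, with barriers from the reactant at its lowest located minimum. The barrier of this step: 16.2 kcal/mol at B3LYP/def2-SVP; 14.6 kcal/mol at B3LYP-D3(BJ)/def2-SVP; the move, -1.6 kcal/mol. Of its class 326 steps are computed alike: for them that move has a median of -0.2 kcal/mol, and eight of ten lie between -0.8 kcal/mol and +0.4 kcal/mol: this step lies under the lower end of that span. A small median move, -0.2 kcal/mol: on a next step of this class computed alike allow for 0.6 kcal/mol around the barrier at B3LYP/def2-SVP with the median added: so near the sum came to the barrier at B3LYP-D3(BJ)/def2-SVP in eight of ten or more of these steps. On this step itself 16.2 kcal/mol with the median added gives 16.0 kcal/mol, 1.4 kcal/mol from the 14.6 kcal/mol at B3LYP-D3(BJ)/def2-SVP: outside that allowance.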